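`[H]/N=[C:2](\[C:9]#N)[C:10](=[O:6])[N:13](C)C` is the starting structure of the first reaction, `[H]/N=[C:2](\[C:9]#N)[C:10](=[O:6])[N:13](C)C>>C[N:13](C)[C:9]#N.N=[C:2]=[C:10]=[O:6]`; `N#C[C:5](=O)[CH2:3][CH3:4]` is the starting structure of the second reaction, `N#C[C:5](=O)[CH2:3][CH3:4]>>[CH2:4]=[CH2:3].N#C[CH:5]=O`.

The molecule of the first reaction is an open chain built around one carbon, C2. Three groups meet there: an imine nitrogen joined by a double bond and carrying one hydrogen, a cyano group attached through its carbon C9, and an amide carbonyl attached through C10. The carbonyl carbon C10 holds O6 as its oxygen and N13 as its nitrogen, and N13 bears two methyl groups, which completes a dimethylamide group. Counted off the drawing, the molecule has nine heavy atoms, namely five carbons, three nitrogens and one oxygen, and seven hydrogens, six of them on the methyl groups and one on the imine nitrogen.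

The molecule of the second reaction is an acyl cyanide, also an open chain. Its carbonyl carbon C5 bears a double-bonded oxygen, a cyano group and an ethyl group. The ethyl group is attached through the methylene carbon C3, and C3 is bonded to the methyl carbon C4. C4 carries three hydrogens, one of which is named H4, and C3 carries two. The count here is six heavy atoms, namely four carbons, one nitrogen and one oxygen, and five hydrogens. Both molecules are neutral as drawn, and each holds exactly one cyano group and one carbonyl group.

In the first reaction the atom on the move is the dimethylamino nitrogen. N13-C10 breaks, which takes N13 off the carbonyl carbon. The new bond N13-C9 forms at the cyano carbon. C2-C9 breaks, which parts C9 from C2, and C9 leaves with N13 and its two methyl groups on it. C10-C2 rises to a double bond. The count is one bond that forms and two that break, all in the same step. At the transition state four of the five named atoms, N13, C9, C2 and C10, form a ring, and C10-O6 lies outside it.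

Two molecules stand at the end. One is dimethylcyanamide, `C[N:13](C)[C:9]#N`, in which C9 keeps its triple bond to nitrogen and now carries N13 in place of C2. The other is `N=[C:2]=[C:10]=[O:6]`, a chain of four heavy atoms joined by double bonds from the imine nitrogen through C2 and C10 to O6. What is new is the nitrogen-carbon link at the cyano group and the run of three consecutive double bonds. All seven hydrogens stay on the atoms that carry them at the start.

In the second reaction the atom on the move is H4. C4-H4 breaks, which takes H4 off the methyl carbon. The new bond C5-H4 forms at the carbonyl carbon. C3-C5 breaks, which parts the former ethyl group from C5. C3-C4 rises to a double bond. Here too one bond forms and two break, in the same step. The reacting atoms H4, C4, C3 and C5 form a ring of four atoms at the transition state.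

Two molecules stand at the end here as well: ethene, `[CH2:4]=[CH2:3]`, made of C3, C4 and four hydrogens, and formyl cyanide, `N#C[CH:5]=O`, in which C5 keeps its oxygen and its cyano group and carries the former H4 in place of C3. What is new is a carbon-carbon double bond and an aldehyde hydrogen on the carbonyl carbon. The cyano group and the carbonyl oxygen carry no label in this reaction, and their bonds stay as drawn.

The two drawings share an outline. In each, one atom moves between two carbons that have a neighbour in common; the carbon that receives it parts from that neighbour, and the neighbour ends doubly bonded to the carbon that gave the atom up. The amide supplies C10 as the giving carbon and C9 as the receiving carbon, both bonded to C2. The acyl cyanide supplies C4 as the giving carbon and C5 as the receiving carbon, both bonded to C3. The differences are just as plain on the page. The moving atom is a nitrogen with two methyl groups in one drawing and a single hydrogen in the other. The receiving carbon is a cyano carbon in the first reaction and a carbonyl carbon in the second reaction. The giving carbon is a carbonyl carbon in the first reaction and a methyl carbon in the second reaction. The cyano group takes part in the first reaction and stands apart from the changing bonds in the second reaction. The unsaturated products are of different build too: a chain of cumulated double bonds in one case, ethene in the other.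

Read across the amide and the acyl cyanide, one or more of the bonds that form or break in the second reaction end at a hydrogen atom, in the first reaction none does; both start from one molecule and end as more than one; the two are paired because their electronic barriers lie within 5.0 kcal/mol, their heavy atoms within three, they share no molecule and are not of one class.

The level is ωB97M-V/def2-TZVP on geometries from B3LYP-D3(BJ)/def2-SVP in the gas phase throughout; each barrier is counted from the minimum at the reactant end of the path. Temperature 298.15 K; zero-point and thermal terms from a frequency calculation at B3LYP-D3(BJ)/def2-SVP. The barrier of the first reaction, kind by kind, in kcal/mol: 86.5 (electronic energy), 84.2 (with zero-point energy), 84.0 (enthalpy), 85.4 (free energy, harmonic, 1 atm), 84.8 (free energy, low modes after Grimme, 1 M). The second reaction's barrier in kcal/mol: electronic energy 87.3; with zero-point energy 83.9; enthalpy 83.5; free energy (harmonic, 1 atm) 84.7; free energy (low modes after Grimme, 1 M) 84.4. Moving the standard state from 1 atm to 1 M leaves both free-energy barriers as they are: in each reaction one species goes in and one saddle point comes out. What is left of the last step once the standard state is set aside, -0.6 in the first reaction and -0.3 kcal/mol in the second, is the low modes' treatment after Grimme.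

In electronic energy and in free energy (low modes after Grimme, 1 M) alike the two barriers lie within 1.0 kcal/mol of each other. Step by step, the first reaction's barrier less the second's changes by +1.1 with zero-point energy, by +0.2 on the way to enthalpy, by +0.2 on the way to free energy and by -0.3 kcal/mol in the last step: together +1.2 kcal/mol, from -0.8 kcal/mol in electronic energy to +0.4 kcal/mol in free energy (low modes after Grimme, 1 M); a plus raises the first reaction's barrier against the second's. The largest of the four parts is that of zero-point energy; among pairs of this kind (a hydrogen at the changing bonds in one reaction alone; both from one molecule to more than one) drawn as this one is, computed alike, in which one step leads at all, it is that step in 81 of every 100. Adding zero-point energy moves the second reaction's barrier by -3.4 and the first reaction's by -2.3 kcal/mol: the second reaction's step is the lower by 1.1 kcal/mol.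

The bond C4-H4 sits on the methyl end of the ethyl group that hangs from C5 in the second reaction as drawn. In the calculation, the first reaction has seven modes above 2,500 cm-1 in the reactant and seven at the saddle point; the second has five and four; in both the first count equals the number of bonds to hydrogen atoms; in the second reaction one bond to hydrogen breaks, C4-H4, and one such mode is missing at the saddle point; in the first reaction none breaks and none is missing. Turning to the amide and the acyl cyanide, of the two zero-point steps the modes above 2,500 cm-1 give +0.1 in the first reaction and -3.8 kcal/mol in the second, 3.9 kcal/mol apart, the lower in the second reaction; all other modes together give -2.4 in the first and +0.4 kcal/mol in the second. For the amide and the acyl cyanide, with a moving nitrogen in one and a moving hydrogen in the other, the zero-point step is the lower where a hydrogen is among the atoms whose bonds form or break, as in 82 of 100 pairs of this kind; here every pair of the kind is counted, whichever step leads, and only the two zero-point steps are compared. Stretches of bonds to hydrogen make up the modes above 2,500 cm-1; the second reaction's saddle point has one such stretch fewer than the reactant, that of the bond to hydrogen that breaks, and that stretch's zero-point energy comes off the barrier; of the 3.9 kcal/mol that the modes above 2,500 cm-1 put between the two zero-point steps, all other modes together take back 2.8 kcal/mol.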